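In the reaction `C[N-:1][N+:5]#[C:4]c1ccc([N+](=O)[O-])cc1.Br[C:7]#[CH:9]>>C[n:1]1[n:5][c:4](-c2ccc([N+](=O)[O-])cc2)[cH:9][c:7]1Br`, a methyl group sits on N1, a para-nitrophenyl group sits on C4, a bromine atom sits on C7 and a hydrogen atom sits on C9. The step drawn here, read from left to right, is a 1,3-dipolar cycloaddition of a nitrile imine to an alkyne. The nitrile imine `C[N-:1][N+:5]#[C:4]c1ccc([N+](=O)[O-])cc1` offers a chain of three reacting atoms: N1, N5 and C4. As drawn, N1 carries a formal negative charge and N5 a formal positive charge; a single bond joins N1 to N5, and a triple bond joins N5 to C4. The aryl ring is attached to C4 through a carbon-carbon single bond, and its nitro group stands para to that attachment, outside the set of reacting atoms. The other partner, `Br[C:7]#[CH:9]`, is bromoacetylene: a triple bond joins C7 to C9, and each of these two carbon atoms has one substituent. Two bonds form in the step. C4-C9 is a new carbon-carbon bond, which links the aryl-bearing end of the nitrile imine to the hydrogen-bearing end of the alkyne. N1-C7 is a new nitrogen-carbon bond, which links the methyl-bearing nitrogen to the bromine-bearing carbon. No bond breaks. C4-N5 drops from a triple bond to a double bond, and C9-C7 drops from a triple bond to a double bond. At the saddle point, N1, N5, C4, C9 and C7 form a ring of five atoms. The product `C[n:1]1[n:5][c:4](-c2ccc([N+](=O)[O-])cc2)[cH:9][c:7]1Br` holds a new five-membered ring of two adjacent nitrogen atoms and three carbon atoms, and its N1 and N5 carry no formal charges. N1 now bears C7 besides its methyl group, and C4 now bears C9 besides the aryl ring. Counted from the separated molecules: electronic energies, gas phase, geometries from B3LYP-D3(BJ)/def2-SVP throughout. Between B3LYP-D3(BJ)/def2-SVP and B3LYP-D3(BJ)/def2-TZVP this step's barrier moves by +1.9 kcal/mol: from 3.9 kcal/mol to 5.8 kcal/mol. In its class, 107 steps computed alike, the same change comes to +2.5 kcal/mol in the median and to between +1.9 kcal/mol and +3.6 kcal/mol in eight of ten: this step lies at the lower edge of that span. What to allow for on a next step of this class computed alike: 1.1 kcal/mol around the barrier at B3LYP-D3(BJ)/def2-SVP with the class's median added, as in eight of ten or more of these steps. For this step the sum is 6.4 kcal/mol and the barrier at B3LYP-D3(BJ)/def2-TZVP 5.8 kcal/mol: 0.6 kcal/mol apart, within the allowance; taken as it is, the barrier at B3LYP-D3(BJ)/def2-SVP misses that at B3LYP-D3(BJ)/def2-TZVP by 1.9 kcal/mol; this step is one of the 107 steps counted.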